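Student: When someone quotes "the barrier" for this ring closure, which number do they mean?

Tutor: Let us look at the structures before any number. The diene `[CH2:9]=[CH:7][C:5](=[CH2:4])F` carries a fluorine on its inner carbon C5, and its two ends, C4 and C9, are plain methylene groups. In the other molecule, `[CH2:3]=[CH:8]C(=O)C(F)(F)F`, the alkene carbon C8 bears a ketone group whose far side is a trifluoromethyl group, and C3 is a methylene end. C9-C8 forms and C4-C3 forms, and the product `O=C([C@H]1CC=C(F)CC1)C(F)(F)F` contains a six-membered carbon ring.

From the structures alone, the forecaster reasoned that the ketone and the trifluoromethyl group should make the alkene a strong acceptor. It thought the fluorinated diene would offer hardly any donor character, so the barrier was expected to be moderate. For the reaction energy, the forecaster argued that two pi bonds would be traded for two sigma bonds. It reasoned that fluorine would stay on an unsaturated carbon at no cost, and that some conjugation of the carbonyl group with its alkene would be lost.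

Now a convention is needed: the level is ωB97M-V/def2-TZVP//B3LYP-D3(BJ)/def2-SVP in the gas phase and the energies are given in electronic energy, unless something else is named; a barrier is counted from the separated molecules. In that convention the calculation gives a 13.2 kcal/mol barrier in electronic energy above the separated molecules at ωB97M-V/def2-TZVP//B3LYP-D3(BJ)/def2-SVP in the gas phase. The blind forecast of 15.0 kcal/mol for the barrier in electronic energy above the separated molecules at ωB97M-V/def2-TZVP//B3LYP-D3(BJ)/def2-SVP in the gas phase came out 1.8 kcal/mol too high, which counts as a hit. The product side of the step is described by a reaction energy in electronic energy between the separate, relaxed molecules of the two sides at ωB97M-V/def2-TZVP//B3LYP-D3(BJ)/def2-SVP in the gas phase that comes to -47.0 kcal/mol. On this quantity, the blind forecast of -38.0 kcal/mol for the reaction energy in electronic energy between the separate, relaxed molecules of the two sides at ωB97M-V/def2-TZVP//B3LYP-D3(BJ)/def2-SVP in the gas phase came out 9.0 kcal/mol too high.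

Next we change the kind of energy and keep the saddle point. With vibrations included at their lowest level, the same climb appears as a 15.0 kcal/mol barrier in electronic energy with zero-point energy above the separated molecules at ωB97M-V/def2-TZVP//B3LYP-D3(BJ)/def2-SVP in the gas phase. Thermal terms turn it into a 14.2 kcal/mol barrier in enthalpy above the separated molecules at ωB97M-V/def2-TZVP//B3LYP-D3(BJ)/def2-SVP in the gas phase. The free energy is a different matter, and the computed value is a 28.4 kcal/mol barrier in free energy (harmonic, 1 atm) above the separated molecules at ωB97M-V/def2-TZVP//B3LYP-D3(BJ)/def2-SVP in the gas phase. Treating the low modes differently leads to a 29.0 kcal/mol barrier in free energy (low modes after Grimme, 1 atm) above the separated molecules at ωB97M-V/def2-TZVP//B3LYP-D3(BJ)/def2-SVP in the gas phase. The standard state of a free energy names the concentration or pressure at which every species is counted, and for dissolved species the convention is a molar one. Changing that convention alone yields a 26.5 kcal/mol barrier in free energy (harmonic, 1 M) above the separated molecules at ωB97M-V/def2-TZVP//B3LYP-D3(BJ)/def2-SVP in the gas phase.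

Finally, the starting point of the count. The two molecules can meet in a complex ahead of the saddle point, and from there one finds a 14.2 kcal/mol barrier in electronic energy above the complex of the two partners at ωB97M-V/def2-TZVP//B3LYP-D3(BJ)/def2-SVP in the gas phase. In free energy that same starting point leaves an 18.1 kcal/mol barrier in free energy (harmonic, 1 atm) above the complex of the two partners at ωB97M-V/def2-TZVP//B3LYP-D3(BJ)/def2-SVP in the gas phase.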